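`Br/[CH:4]=[CH:3]/[CH:8]=[CH2:7].C=CC(=O)[CH:2]=[CH2:9]`

Let us start with the bonds, class. Two new bonds have to be made: C7-C9 forms and C4-C2 forms. Around them, C7-C8 drops to a single bond, C3-C4 drops to a single bond, C9-C2 drops to a single bond, and C8-C3 rises to a double bond. Where do these atoms come from? The diene is `Br/[CH:4]=[CH:3]/[CH:8]=[CH2:7]`, with bromine on C4 and a methylene end at C7. Its partner is `C=CC(=O)[CH:2]=[CH2:9]`, a ketone with a vinyl group on each side of the carbonyl carbon; only one of the vinyl groups, C2 and C9, takes part. What comes out is `C=CC(=O)[C@@H:2]1[C@@H:4](Br)[CH:3]=[CH:8][CH2:7][CH2:9]1`, a cyclohexene in which C4 carries the bromine and its neighbour C2 carries the acyl group.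

What does the saddle point look like? The reacting atoms form a ring of six atoms there, the approach is exo, and the diene is s-cis. This saddle point, and the minima on both sides of it, were optimised at B3LYP-D3(BJ)/def2-SVP in the gas phase. Every other level you will meet today is a single point on those same structures.

Now you can ask the questions that matter for today. How high is the barrier? And how far does the number differ once you change the level? Before any energy appears you need the convention: barriers are counted from the separated molecules; unless something else is named they are given in electronic energy, in the gas phase, at B3LYP-D3(BJ)/def2-SVP.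

Take the shifts to begin with, one level at a time. Keep the basis set and exchange the functional: going from B3LYP-D3(BJ)/def2-SVP to PBE0-D3(BJ)/def2-SVP//B3LYP-D3(BJ)/def2-SVP, in electronic energy in the gas phase, lowers the barrier, counted from the separated molecules, by 1.8 kcal/mol. Then take the triple-zeta basis set as well: going from B3LYP-D3(BJ)/def2-SVP to PBE0-D3(BJ)/def2-TZVP//B3LYP-D3(BJ)/def2-SVP, in electronic energy in the gas phase, moves the barrier, counted from the separated molecules, by 0.6 kcal/mol, which counts as about the same.

Only now look at the barriers themselves, in the same order of levels. With every structure kept as described, the barrier in electronic energy above the separated molecules in the gas phase, always with the saddle point and the minima on both sides as optimised at B3LYP-D3(BJ)/def2-SVP, comes to 7.4 kcal/mol at B3LYP-D3(BJ)/def2-SVP, 5.6 kcal/mol at PBE0-D3(BJ)/def2-SVP and 8.0 kcal/mol at PBE0-D3(BJ)/def2-TZVP.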